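Take the bonds to be made and broken in `CC(C)(C)O[C:4](/[CH:9]=[N:8]/C)=[N+:5]=[N-:7]>>CC(C)(C)O[c:4]1[cH:9][n:8](C)[n:7][n:5]1`: one bond forms, N8-N7, and none breaks as drawn. The remaining changes are changes of bond order along the chain that the new bond closes. N8-C9 and C4-N5 drop to single bonds and C9-C4 rises to a double bond. N5-N7 stands in both drawings, on the left as the link between the central and the terminal nitrogen of the diazo group, on the right as a ring bond.

The reactant is an open chain. C4 carries the tert-butoxy group, the diazo nitrogens N5 and N7, and the imine carbon C9. C9 bears one hydrogen and is double-bonded to N8, and N8 carries the methyl group. Read from one end, the reacting chain runs N7, N5, C4, C9, N8, and its two ends are the nitrogens that the new bond joins. N7 is the terminal nitrogen of the diazo group and bears the formal negative charge as drawn, while N5 bears the formal positive charge. N8 is the imine nitrogen and is formally neutral.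

A link between N7 and N8 closes a five-membered ring, so this is a ring closure within one molecule, and no second molecule takes part. The product is a triazole. Going round its ring, one meets C4, C9, N8, N7, N5 and then C4 again. C4 keeps the tert-butoxy group, C9 keeps its hydrogen, and N8 keeps the methyl group and now has bonds to C9, to N7 and to the methyl carbon. The product as drawn bears no formal charges. No bond of the tert-butoxy group or of the methyl group changes in this step.

The question now is how high the saddle point between the open chain and the ring stands.

Each number in a solvent rests on single points at the gas-phase geometries, in electronic energy at B3LYP-D3(BJ)/def2-SVP, and is set against the gas phase; the barrier is counted from the minimum at the reactant end of the path; up to 0.5 kcal/mol counts as about the same.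

For the closure of the ring the calculation finds a barrier of 6.1 kcal/mol in the gas phase.

The conductor-like model lowers the barrier by 0.2 kcal/mol in acetonitrile and leaves it unchanged to the tenth of a kcal/mol in toluene: both count as about the same as in the gas phase.

SMD lowers the barrier by 0.7 kcal/mol in acetonitrile and lowers it by 0.6 kcal/mol in toluene.

Between the conductor-like model and SMD the barrier differs most for toluene: by 0.6 kcal/mol, SMD's being the lower.

By charge is meant the IAO charge.

The labelled atoms are C4, C9, N8, N7 and N5, the atoms of the product's ring as drawn; at them N8-N7 forms, N8-C9 and C4-N5 drop to single bonds, C9-C4 rises to a double bond, and N5-N7 changes its bond order.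

Signs aside, the labelled atoms bear 0.14 e less charge at the transition state than at the reactant end of the path.

In every 100 steps computed alike whose labelled atoms bear over 0.10 e less charge, signs aside, at the transition state, acetonitrile in the conductor-like model lowers the barrier in 31, raises it in 33 and leaves it about the same in 36: this step belongs to the 36 with about the same barrier; in SMD acetonitrile lowers this step's barrier.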